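`FC(F)(F)[C:10]([CH:4]=[C:7]=[O:5])=[O:8].Fc1ccc([C:6]#[CH:1])cc1>>Fc1ccc(-[c:6]2[c:7](=[O:5])[cH:4][c:10](C(F)(F)F)[o:8][cH:1]2)cc1`

`FC(F)(F)[C:10]([CH:4]=[C:7]=[O:5])=[O:8].Cl[C:6]#[CH:1]>>FC(F)(F)[c:10]1[cH:4][c:7](=[O:5])[c:6](Cl)[cH:1][o:8]1`

The pair shown is made of two reactions of a single class: from left to right as drawn, a [4+2] cycloaddition of an alpha-oxoketene with an alkyne to a 4H-pyran-4-one each time.

In both members the left-hand side holds the same alpha-oxoketene: C10 carries the trifluoromethyl group and is doubly bonded to O8, and C4, with one hydrogen, links C10 to C7, which is doubly bonded to C4 and to O5. Beside it stands a terminal alkyne, whose triple bond joins C1, bearing the hydrogen, to C6, bearing the group that varies. The right-hand side of each reaction is a single molecule with a six-membered ring. Its ring atoms, in order, are C1, O8, C10, C4, C7 and C6; O5 is the carbonyl oxygen on C7, and the trifluoromethyl group stands on C10. The right-hand side has two bonds that the left-hand side lacks: O8-C1 and C7-C6. Three multiple bonds of the left-hand side are gone as drawn: O8-C10 drops to a single bond, C4-C7 drops to a single bond, and the triple bond C1-C6 is a double bond on the right-hand side. C10-C4 rises to a double bond. The one group that is changed stands on C6: a 4-fluorophenyl group, attached through a ring carbon, in the 4-fluorophenyl member, and a chlorine atom in the chloro member. On the left-hand side C6 is an alkyne carbon; on the right-hand side it is the ring atom between C1 and C7. On both sides, then, the group sits directly on an atom whose bonds change.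

Neither the kind of energy nor the level changes: each number is an electronic reaction energy at B3LYP-D3(BJ)/def2-SVP; a reaction energy is, for both members, the difference between the separate, relaxed molecules of the two sides, left-hand side subtracted from right-hand side; two reaction energies within 1.0 kcal/mol of each other are too close to call; otherwise the more negative one is named as the lower; in the solvent model no structure is relaxed again: reactants and products stand as optimised in the gas phase. The 4-fluorophenyl member's reaction energy in the gas phase amounts to -61.2 kcal/mol, the chloro member's to -65.8 kcal/mol, so that the chloro member lies 4.6 kcal/mol lower. Taken in a conductor-like polarizable continuum model of acetonitrile, the reaction energy is -59.7 kcal/mol in the 4-fluorophenyl member's case and -65.5 kcal/mol in the chloro member's, so that the chloro member lies 5.8 kcal/mol lower. On paper, the chloro member's reaction forwards and the 4-fluorophenyl member's backwards add up to an exchange, whose energy is the chloro member's reaction energy less the 4-fluorophenyl member's. Between the gas phase and the conductor-like model of acetonitrile the shifts in reaction energy are +1.5 kcal/mol for the 4-fluorophenyl member, +0.3 kcal/mol for the chloro member; that takes the difference from -4.6 kcal/mol to -5.8 kcal/mol: a change of 1.2 kcal/mol. For this class the count runs over 333 pairs, which draw on 229 reactions: a reaction energy shifts by 0.9 kcal/mol in the median, a difference by 0.4 kcal/mol (sizes only); eight in ten differences change by 1.1 kcal/mol at most; ranking is possible in the gas phase for 217 pairs: in the conductor-like model of acetonitrile the ranking comes out the same in 196, opposite in 1, too close to call in 20; this pair is part of that count. On a further pair from this class, the difference in the gas phase is kept as the estimate in the conductor-like model of acetonitrile, with 1.1 kcal/mol either way covering eight cases out of ten; in 196 of the 217 ranked pairs the lower member stays the same; the 0.4 kcal/mol of a difference compares with 0.9 kcal/mol for a reaction energy on its own: at least double; what is measured is the change of medium, not the error of the continuum model. Held against that rule, this pair's difference changes by 1.2 kcal/mol, outside the rule's 1.1 kcal/mol; and the chloro member keeps the lower reaction energy from the gas phase to the conductor-like model of acetonitrile.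

How often such an estimate holds was counted on some computed cases of the class; for further cases it may hold less often.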